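How high is the barrier for this step? Let us take the drawing first, and the answer will come at the end.

`Cc1c([C:1](C)=[O:5])cnc2c(C(=O)Nc3ccccc3)cnn12.[IrH+:7]<-1<-2<-3<-45(<-[NH:6](CC[O:3]5)C)<-[cH]5[cH-]4[cH]3[cH]2[cH]15>>Cc1c([C@H:1](C)[OH:5])cnc2c(C(=O)Nc3ccccc3)cnn12.[Ir+:7]<-1<-2<-3<-45(<-[cH]6[cH-]4[cH]1[cH]3[cH]62)[O:3]CC[N:6]5C`

The organic partner is a ketone: C1 carries a methyl group and O5, and it sits on a fused pair of rings of carbon and nitrogen. That ring system also bears a methyl group beside C1 and, further along, an amide with a phenyl group on its nitrogen. What happens here is the reduction of a carbonyl group by an iridium hydride and the amine bound beside it. On the metal partner, Ir7 holds H7, and N6 carries H6 and a methyl group. In the starting complex Ir7 bears cyclopentadienyl and an amino alkoxide. Geometries and energies were computed with the neural network potential OrbMol v2. In the drawing C1-H7 and O5-H6 form while Ir7-H7 and N6-H6 break. The end of the drawing therefore holds an alcohol at C1, and Ir7 keeps both N6 and O3 in its ring with the carbon chain.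

The drawing leaves some matters open, and you can put them as questions. What is the overall charge? The charges drawn on the metal and on its ring cancel, and the complex is neutral. Do the partners stay together? The two molecules make up one complex at the start and at the end. How do they lie against each other? In the arrangement computed, the aromatic ring on C1 points away from the ring ligand of Ir7. Where does H7 sit at the top of the climb? The hydride still bridges metal and carbon at the saddle point, nearer to carbon, while the proton is on the move.

Now follow the travelling atoms through the lengths. Ir7-H7 is 1.58 Å before the step and 1.95 Å in the transition structure, and C1-H7 is 1.21 Å in the transition structure and 1.09 Å after the step. At the saddle point the angle Ir7-H7-C1 comes to 154°. N6-H6 is 1.02 Å before the step and 1.13 Å at the saddle point, and O5-H6 is 0.97 Å after the step. No length is given for O5-H6 in the transition structure, where the method is less certain. Then look at the atoms that stay in place. O5-C1 is 1.22 Å before the step, 1.33 Å at the saddle point and 1.42 Å after the step. Ir7-N6 passes from 2.13 Å through 2.09 Å at the saddle point to 1.93 Å, and before the step Ir7-O3 is 2.07 Å, at the transition state 1.98 Å, after the step 1.96 Å.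

That leaves the energies. OrbMol v2 approximates ωB97M-V/def2-TZVPD, and a small network trained at this level on similar steps corrected its electronic energies. The electronic energies include no zero-point energy, and a hydrogen moves in this step. The zero is the first minimum, with gas-phase electronic energy. Here is the answer to your question: the step passes over a saddle point 19.3 kcal/mol above the start. A single conformer and arrangement of the partners was followed, and a lower one is not ruled out. The second minimum sits 2.0 kcal/mol above the first. Just this one step of the cycle was computed.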